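`C/[CH:4]=[CH:8]/N.C[C:5](C)=[NH:7]`

Two bonds have to be made: C5-C4 forms between the two molecules, and N7-C8 forms beside it. No bond is broken outright. The double bond C8-C4 drops to a single bond, and the double bond C5-N7 drops to a single bond as well. The partners are `C/[CH:4]=[CH:8]/N`, in which C8 carries an amino group and C4 a methyl group, and `C[C:5](C)=[NH:7]`, in which C5 carries two methyl groups and N7 one hydrogen. The product `C[C:5]1(C)[NH:7][CH:8](N)[CH:4]1C` is a saturated ring of three carbon atoms and one nitrogen atom. At the saddle point the reacting atoms C4, C5, N7 and C8 form a ring of four atoms.

The saddle point and the minima on both sides of it were optimised at B3LYP-D3(BJ)/def2-SVP in the gas phase; each of the other levels enters as a single point on those structures. A convention is needed here: unless something else is named, an energy here is an electronic energy at B3LYP-D3(BJ)/def2-SVP in the gas phase, and a barrier is counted from the separated molecules. How high is the barrier to closing this ring? And by how much does that number differ when the same structures are evaluated at another level?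

The shifts come ahead of the barriers, and the levels are taken one by one, starting with the one whose name stands nearest to that of the geometry's own level. For this one the calculation finds that, in electronic energy in the gas phase, the change from B3LYP-D3(BJ)/def2-SVP to B3LYP/def2-SVP//B3LYP-D3(BJ)/def2-SVP raises the barrier, counted from the separated molecules, by 8.1 kcal/mol. Next comes a level with another name in both of its parts: in electronic energy in the gas phase, the change from B3LYP-D3(BJ)/def2-SVP to M06-2X/def2-TZVP//B3LYP-D3(BJ)/def2-SVP raises the barrier, counted from the separated molecules, by 4.3 kcal/mol. For the remaining level, in electronic energy in the gas phase, the change from B3LYP-D3(BJ)/def2-SVP to ωB97M-V/def2-TZVP//B3LYP-D3(BJ)/def2-SVP raises the barrier, counted from the separated molecules, by 3.3 kcal/mol.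

With the shifts stated, the barriers themselves can be set side by side in the same order of levels, with the geometry's own level at the head: the barrier in electronic energy above the separated molecules in the gas phase, always with the saddle point and the minima on both sides as optimised at B3LYP-D3(BJ)/def2-SVP, comes to 50.2 kcal/mol at B3LYP-D3(BJ)/def2-SVP, 58.3 kcal/mol at B3LYP/def2-SVP, 54.4 kcal/mol at M06-2X/def2-TZVP and 53.4 kcal/mol at ωB97M-V/def2-TZVP.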